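`C[C:3](=O)[O:4]/[CH:9]=[C:1](/CC#N)[C:5](C)=[O:2]`

How much does one group on C1 change the barrier of this acetyl transfer, `C[C:3](=O)[O:4]/[CH:9]=[C:1](/CC#N)[C:5](C)=[O:2]>>C[C:3](=O)[O:2]/[C:5](C)=[C:1](/CC#N)[CH:9]=[O:4]`? That is the cyanomethyl member. Its partner, the methoxymethyl member, is `COC/[C:1](=[CH:9]/[O:4][C:3](C)=O)[C:5](C)=[O:2]>>COC/[C:1]([CH:9]=[O:4])=[C:5](\C)[O:2][C:3](C)=O`.

I read the drawing before anything else. C3 is the acetyl carbon. It sits on O4 in the reactant and on O2 in the product. O2-C3 forms. O4-C3 breaks. The chain between the two oxygens answers in the drawing: C9-O4 rises to a double bond, C1-C9 drops to a single bond, C5-C1 rises to a double bond, O2-C5 drops to a single bond.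

Now the change. One group differs, the one on C1: cyanomethyl in one member, methoxymethyl in the other. Where does it sit? C1 belongs to neither O2-C3 nor O4-C3. C5 stands between C1 and O2. C9 stands between C1 and O4. The varied group is off the forming and breaking bonds, on the middle carbon of the chain that links the two oxygens.

Two things are open. Does the barrier differ between the members? And does anything differ at the transition state, in O2-C3 or in O4-C3?

I need energies now. What follows is electronic energy at ωB97M-V/def2-TZVP on geometries from B3LYP-D3(BJ)/def2-SVP in the gas phase wherever nothing else is named, with each barrier counted from the reactant at its lowest located minimum. I start with the barrier of the pair. From the cyanomethyl member to the methoxymethyl member the barrier in electronic energy above the reactant at its lowest located minimum at ωB97M-V/def2-TZVP//B3LYP-D3(BJ)/def2-SVP in the gas phase goes down by 1.9 kcal/mol, from 20.0 kcal/mol to 18.1 kcal/mol.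

On to the saddle points. C3 is the atom both bonds share, and I read its two distances in the cyanomethyl member. O2-C3 at the transition state of the cyanomethyl member, 1.76 Å, and O4-C3, 1.78 Å, are about the same. Now the methoxymethyl member and its two distances. O2-C3 at the transition state of the methoxymethyl member, 1.75 Å, and O4-C3, 1.77 Å, are about the same.

Next I want to know how far the bonds have come and how evenly they change. By bond order is meant the Wiberg bond order in the IAO basis, at B3LYP-D3(BJ)/def2-SVP. I set the members side by side. The two members are about the same in the O2-C3 distance, the O4-C3 distance, the mean share of their change in bond order that the two forming and breaking bonds have made and the synchronicity, all at the transition state.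

Where on the path does the saddle point stand? The transition state is central in both members.

Where does the step end? I put the two products against their reactants. The reaction energy in electronic energy between the separate, relaxed molecules of the two sides at ωB97M-V/def2-TZVP//B3LYP-D3(BJ)/def2-SVP in the gas phase for the cyanomethyl member, 3.8 kcal/mol, and that for the methoxymethyl member, 3.8 kcal/mol, are about the same.

One check remains: the pair of barriers at the level of the geometries. The barrier in electronic energy above the reactant at its lowest located minimum at B3LYP-D3(BJ)/def2-SVP in the gas phase for the methoxymethyl member, 16.0 kcal/mol, is lower than that for the cyanomethyl member, 18.0 kcal/mol.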